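The bonds to make in `O=C(/[CH:4]=[CH:9]/C(c1ccc(Cl)c(c1)Cl)=O)Nc1ccccc1.[cH:2]1o[cH:5][cH:8][cH:6]1>>O=C([C@@H:4]1[C@H:5]2[CH:8]=[CH:6][C@@H:2]([C@H:9]1C(c1ccc(Cl)c(c1)Cl)=O)O2)Nc1ccccc1` are C4-C5 and C9-C2. No bond has to break outright. C4-C9 becomes single, C5-C8 and C6-C2 each drop to a single bond, and C8-C6 turns into a double bond. The product carries a six-membered carbon ring with an oxygen bridge across it. As drawn, the step is a Diels-Alder reaction.

Now the neighbours of the reacting atoms. C4 carries the amide carbonyl, with a phenyl group on the nitrogen. C9 carries the ketone carbonyl, whose aryl ring holds two chlorines. On the furan, C5 and C2 are the two carbons bonded to the ring oxygen, and each bears one hydrogen. The furan looks the same from either end, while the substrate has a different carbonyl group at each end.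

That leaves some open questions for anyone holding only the drawing. Are C4-C5 and C9-C2 equally long at the saddle point, or is one of them shorter? Which partner hands electrons to the other? How high is the barrier, and where does the step finish? Behind both energies and geometries stands OrbMol v2 (a neural network potential). The potential was trained to match ωB97M-V/def2-TZVPD. A small network taught on similar steps at the potential's target DFT level corrected geometries and energies alike.

Take the lengths. C9-C2 in the transition state, 2.32 Å, is longer than C4-C5, 1.95 Å. The product has C4-C5 of length 1.56 Å at the product end of the path and a C9-C2 distance of 1.57 Å at the path's end.

For the next numbers, GFN2-xTB supplied charges and Wiberg bond orders. The transition state has a C4-C5 bond order of 0.47 at the transition state and a C9-C2 bond order of 0.27. The substrate's alkene carbons show a C4-C9 bond order of 1.36, and the furan has a C5-C8 bond order of 1.26, a C8-C6 bond order of 1.54 and a C6-C2 bond order of 1.35.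

On the electrons, the furan has given up electron density at the transition state, and the substrate has taken up electron density at the saddle point.

For the energies, numbers mean gas-phase electronic energy, counted from the isolated molecules. How high is the climb? The computation shows a 12.9 kcal/mol barrier. And where does the step finish? It comes out with a -17.0 kcal/mol reaction energy, between the separate, relaxed molecules of the two sides. The path was traced from a single initial conformer. A hydrogen bond that is not drawn joins a hydrogen on nitrogen to an oxygen at all three points.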